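Each of the two ketenes in this case carries its substituents on the terminal carbon of its chain. In `C[C:3](C)=[C:5]=O` that carbon is C3, which bears two methyl groups and no hydrogen; it is double-bonded to C5, the middle carbon, which carries the oxygen. In `O=[C:1]=[CH:9]C(F)(F)F` the terminal carbon is C9, which bears one hydrogen and the trifluoromethyl group, and its neighbour C1 is again a middle carbon with an oxygen on it.

The reaction as drawn is `C[C:3](C)=[C:5]=O.O=[C:1]=[CH:9]C(F)(F)F>>C[C:3]1(C)[C:5](=O)[C@@H:9](C(F)(F)F)[C:1]1=O`. Read by its labels, the product has C3 bonded to C5 and C1, and C9 bonded to C5 and C1, so C3, C5, C9 and C1 make up a four-membered ring. The two carbonyl carbons, C5 and C1, are separated by C3 on one side and by C9 on the other.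

The new bonds run crosswise between the two molecules. C3-C1 forms between the carbon with the two methyl groups and the middle carbon of the other ketene, and C5-C9 forms between the middle carbon of the dimethyl ketene and the carbon with the trifluoromethyl group. Each molecule thus gives one terminal carbon and one middle carbon to the ring. C3-C5 drops to a single bond, and C9-C1 drops to a single bond. Both oxygens stay on the carbons that bore them, and the methyl groups and the trifluoromethyl group pass into the product unchanged. The drawing gives the bonds; the height of the saddle point between the two ketenes and the dione is a matter for calculation.

Energies are electronic, at B3LYP-D3(BJ)/def2-SVP; the barrier is counted from the complex of the two partners; each number in a solvent rests on single points at the gas-phase geometries and is set against the gas phase; 0.5 kcal/mol or less counts as about the same. For the saddle point of this step the calculation finds a barrier of 15.7 kcal/mol in the gas phase. Acetonitrile lowers the barrier by 9.0 kcal/mol in the conductor-like model and lowers it by 9.6 kcal/mol in SMD. Toluene lowers the barrier by 4.8 kcal/mol in the conductor-like model and lowers it by 4.5 kcal/mol in SMD. Of the two solvents in the conductor-like model, acetonitrile gives the lower barrier, by 4.2 kcal/mol. Charges are IAO charges. The labelled atoms are the four carbons C3, C5, C9 and C1 as drawn: at them C3-C1 forms, C5-C9 forms, C3-C5 drops to a single bond and C9-C1 drops to a single bond. The labelled atoms bear about as much charge, whatever its sign, at the transition state as at the reactant end of the path. Take 100 steps computed alike whose labelled atoms bear about as much charge, signs aside, at the transition state: acetonitrile in the conductor-like model lowers the barrier in 55 of them, leaves it about the same in 33 and raises it in 12; this step is among the 55 with the lower barrier; in SMD acetonitrile lowers this step's barrier.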